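In the nitrile sulfide `C[C:6]#[N+:1][S-:8]`, a methyl group sits on C6, the carbon end of the chain C6, N1, S8; N1 carries the formal positive charge and the terminal atom S8 the formal negative charge. The other partner, `COC(=O)[C:5]#[C:4]C(F)(F)F`, is an alkyne with two different carbon ends: C5 bears a methyl ester group, attached through its carbonyl carbon, and C4 bears a trifluoromethyl group. Neither alkyne carbon carries a hydrogen. The reaction as drawn, with its reacting atoms labelled, is `C[C:6]#[N+:1][S-:8].COC(=O)[C:5]#[C:4]C(F)(F)F>>COC(=O)[c:5]1[s:8][n:1][c:6](C)[c:4]1C(F)(F)F`. The step drawn here, read from left to right, is a 1,3-dipolar cycloaddition of a nitrile sulfide to an alkyne.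

Each partner reacts through its two ends. C6-C4 forms between the methyl-bearing carbon and the trifluoromethyl-bearing carbon, and S8-C5 forms between the sulfur terminus and the ester-bearing carbon. No bond breaks in the drawn reaction. C6-N1 is a triple bond in the nitrile sulfide and C4-C5 a triple bond in the alkyne; neither is drawn triple in the product, where each is a ring bond. The product is an isothiazole, a five-membered ring made up of one sulfur, one nitrogen and three carbons. S8 is now bonded to C5, and C4 to C6; S8 and N1 carry no formal charge. The ring bears the ester group on C5, the trifluoromethyl group on C4 and the methyl group on C6.

Electronic energies in the gas phase, barriers from the complex of the two partners; both levels on geometries from B3LYP-D3(BJ)/def2-SVP. From the separated molecules this step's barrier at B3LYP-D3(BJ)/def2-SVP reads -0.8 kcal/mol: the minus sign means that the saddle point lies below them; they first bind to a complex 9.6 kcal/mol below them, and from that complex the barriers here are counted. One caution: in a basis of this size each partner borrows the other's basis functions once the two are close, which lowers the complex and the transition state by a few kcal/mol against the separated molecules (basis-set superposition). At B3LYP-D3(BJ)/def2-SVP this step's barrier is 8.8 kcal/mol, at B3LYP-D3(BJ)/def2-TZVP 8.8 kcal/mol: a move by 0.0 kcal/mol. Of its class 363 steps are computed alike: for them that move has a median of +0.5 kcal/mol, and eight of ten lie between -0.4 kcal/mol and +1.0 kcal/mol: this step lies inside that span. The class's median move, +0.5 kcal/mol, is small: what counts on a next step of this class computed alike is the allowance: the barrier at B3LYP-D3(BJ)/def2-SVP with the median added came within 0.9 kcal/mol of the barrier at B3LYP-D3(BJ)/def2-TZVP in eight of ten or more of these steps. For this step too the sum came within the allowance: 9.3 kcal/mol, 0.5 kcal/mol from its barrier at B3LYP-D3(BJ)/def2-TZVP; with nothing added the two barriers lie 0.0 kcal/mol apart; this step is itself among the 363 steps counted.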